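The bonds to be made and broken can be read off the drawing: `Fc1co[c:2]([N:3]=[N+:6]=[N-:1])[n:5]1>>Fc1co[c:2]2[n:3][n:6][n:1][n:5]12`. As drawn, from left to right, this step is an azide-tetrazole ring closure. N5-N1 is the one new bond, and no bond is lost outright. The reactant is an oxazole, a five-membered ring of one oxygen, one nitrogen and three carbons, with an azide chain on C2 and a fluorine on the ring carbon next to N5. In that chain, N3 is joined to C2, N6 is the central nitrogen with a formal plus charge, and N1 is the free end with a formal minus charge. N5 is the ring nitrogen, with two neighbours in the reactant and three in the product. The product carries no formal charges: it is a fused bicycle, with a new five-membered ring of C2, N3, N6, N1 and N5 joined to the oxazole ring along the bond between C2 and N5. In the drawn bond pattern, C2-N5 and N3-N6 drop to single bonds and C2-N3 rises to a double bond. One set of geometries, optimised at B3LYP-D3(BJ)/def2-SVP, serves both levels; a reaction energy is the difference between the reactant and the product, each at its lowest located minimum; the energies are electronic, in the gas phase. The reaction energy of this step is 23.9 kcal/mol at B3LYP/def2-SVP, 23.0 kcal/mol at B3LYP-D3(BJ)/def2-SVP: a shift of -0.9 kcal/mol. Over 401 counted steps of this class, shifts run from -1.2 kcal/mol to -0.3 kcal/mol in eight cases of ten, with a median of -0.8 kcal/mol; this step, one of those counted, lies inside that span. With a further step of this class in hand, the estimate of the reaction energy at B3LYP-D3(BJ)/def2-SVP is the value at B3LYP/def2-SVP less 0.8 kcal/mol, usually to within 0.5 kcal/mol (how far the span above reaches from its median); such a margin covers the move from one level to the other and says nothing of the error left at the second. On this step: 23.9 kcal/mol less 0.8 kcal/mol gives 23.1 kcal/mol, where B3LYP-D3(BJ)/def2-SVP gives 23.0 kcal/mol, a gap of 0.1 kcal/mol, inside the margin.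

How often such an estimate holds was counted on some computed cases of the class; for further cases it may hold less often.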